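What changes in the step `FC(F)(F)[C:8]#[N+:3][O-:4].COc1ccc(C[C:9]#[CH:2])cc1>>COc1ccc(C[c:9]2[c:8](C(F)(F)F)[n:3][o:4][cH:2]2)cc1`, and how far does its barrier depend on the kind of calculation behind it?

Two bonds have to be made, C8-C9 and O4-C2, and none has to be broken outright. C8-N3 drops from a triple to a double bond, and C9-C2 drops from a triple to a double bond. The step drawn here, read from left to right, is a 1,3-dipolar cycloaddition of a nitrile oxide to an alkyne.

The nitrile oxide is a chain of three heavy atoms, C8, N3 and O4. C8 is triply bonded to N3, N3 carries a formal positive charge, and O4, singly bonded to N3, carries a formal negative charge. C8 bears a trifluoromethyl group as its one other substituent. O4 and C8 are the two ends of the chain, and these are the atoms that take up the new bonds. The alkyne is a terminal one. C2 is the end carbon and bears a hydrogen; C9 is the inner carbon and bears a methylene group. That methylene group links C9 to a benzene ring, which carries a methoxy group para to the methylene. Of the two alkyne carbons, C9 pairs with C8 and C2 with O4, so the substituted alkyne carbon ends up next to the carbon with the trifluoromethyl group. At the saddle point the reacting atoms form a ring of five atoms. The product is neutral at every atom as drawn and holds a new isoxazole ring: C8 keeps the trifluoromethyl group, C9 bears the methylene link to the methoxyphenyl ring, and C2 keeps its hydrogen and is now bonded to O4 as well.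

Electronic energies in the gas phase, barriers from the separated molecules; both levels on geometries from B3LYP-D3(BJ)/def2-SVP. 15.6 kcal/mol at B3LYP/def2-SVP, 7.2 kcal/mol at B3LYP-D3(BJ)/def2-SVP: this step's barrier moves by -8.4 kcal/mol between the two. Among the 117 steps of its class computed alike the median move is -6.8 kcal/mol; between -8.5 kcal/mol and -5.2 kcal/mol lie eight of ten: this step lies inside that span. The barrier at B3LYP/def2-SVP with the class's median added came within 1.7 kcal/mol of the barrier at B3LYP-D3(BJ)/def2-SVP in eight of ten or more of these steps: allow for as much on a next step of the class. On this step itself 15.6 kcal/mol with the median added gives 8.8 kcal/mol, 1.6 kcal/mol from the 7.2 kcal/mol at B3LYP-D3(BJ)/def2-SVP: within that allowance; without the median added the miss is 8.4 kcal/mol; this step is one of the 117 steps counted.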